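`C/[N+:3]([CH2-:6])=[CH:8]/C#N.COC[CH:4]=[CH2:7]`

Let us start with what we can read off the two drawings. The dipole is the same in both pairs, `[CH2-:6]/[N+:3](C)=[CH:8]\C#N`: N3 carries a methyl group, C8 carries the cyano group, and C6 is a bare methylene end. The alkene partner is terminal, with C7 as its methylene end and C4 as the carbon that bears the one group we change. In `C=CCOC` that group is methoxymethyl, and in `C=CC1CC1` it is cyclopropyl. Here is the whole reaction for the first pair: `C/[N+:3]([CH2-:6])=[CH:8]/C#N.COC[CH:4]=[CH2:7]>>COC[C@H:4]1[CH2:6][N:3](C)[C@@H:8](C#N)[CH2:7]1`. C6-C4 forms and C8-C7 forms, while C7-C4 and N3-C8 each drop to a single bond. The group we vary therefore sits on an atom that gains a bond. The product is a five-membered ring holding one nitrogen. We follow the exo transition state in both pairs.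

What should that change do? The forecaster reasoned that the cyano group would make the dipole somewhat electron-poor. It expected the alkene to act mainly as the donor partner. The forecaster thought the bent ring bonds of the cyclopropyl group would conjugate with the alkene and raise its filled orbital. That group should also delocalise partial charge building at C4. The forecaster judged that the methoxymethyl group would give C4 no such stabilisation. It reasoned that conjugation would also stabilise the reactant, and it expected this to offset part of the gain. The forecaster concluded that the cyclopropyl member would have the lower barrier, and it guessed a definite gap between the two.

We set down our convention on the board. Energies are given in electronic energy at ωB97M-V/def2-TZVP//B3LYP-D3(BJ)/def2-SVP in the gas phase, unless something else is named, and a barrier is counted from the separated molecules. On the direction of the effect, the blind forecast that the cyclopropyl member would have the lower barrier does not hold: the barrier in electronic energy above the separated molecules at ωB97M-V/def2-TZVP//B3LYP-D3(BJ)/def2-SVP in the gas phase for the methoxymethyl member, 0.6 kcal/mol, is lower than that for the cyclopropyl member, 2.1 kcal/mol. The blind forecast of 1.5 kcal/mol for the gap by which the cyclopropyl member would lie below the other, both barriers taken in electronic energy above the separated molecules at ωB97M-V/def2-TZVP//B3LYP-D3(BJ)/def2-SVP in the gas phase, came out 3.0 kcal/mol too large. Going from the cyclopropyl group to the methoxymethyl group on C4, the barrier in electronic energy above the separated molecules at ωB97M-V/def2-TZVP//B3LYP-D3(BJ)/def2-SVP in the gas phase of the methoxymethyl member lies 1.5 kcal/mol below that of the cyclopropyl member.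

Now we turn to the two transition states and take the new bond at C4 alongside the one at the methylene end of the alkene. We draw the methoxymethyl member on the board: C6-C4 at the transition state of the methoxymethyl member, 2.31 Å, is shorter than C8-C7, 2.49 Å. Beside it we draw the cyclopropyl member: C8-C7 at the transition state of the cyclopropyl member, 2.47 Å, is longer than C6-C4, 2.30 Å.

We need one more convention for the next comparison: bond orders are Wiberg bond orders in the IAO basis, at B3LYP-D3(BJ)/def2-SVP. The two members are about the same in the C8-C7 distance, the C6-C4 distance, the share of its change in bond order that C8-C7 has made and the share of its change in bond order that C6-C4 has made, all at the transition state. As for the position along the path, the transition state is early in both members.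

Where does the step end? The reaction energy in electronic energy between the separate, relaxed molecules of the two sides at ωB97M-V/def2-TZVP//B3LYP-D3(BJ)/def2-SVP in the gas phase for the methoxymethyl member, -66.4 kcal/mol, is lower than that for the cyclopropyl member, -65.2 kcal/mol.

One last line goes on the board, the same pair of barriers from the energies of the optimised structures themselves: the barrier in electronic energy above the separated molecules at B3LYP-D3(BJ)/def2-SVP in the gas phase for the methoxymethyl member, -2.4 kcal/mol, is lower than that for the cyclopropyl member, -1.2 kcal/mol.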